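`C[C:2]1=[C:1](c2ncco2)[CH2:5][C:8](=[O:7])[CH2:4]1>>C[C:2]([C:1](c1ncco1)=[CH2:5])=[CH2:4].[C-:8]#[O+:7]`

`C[C:2]1=[C:1](c2ccc(F)cc2)[CH2:5][C:8](=[O:7])[CH2:4]1>>C[C:2]([C:1](c1ccc(F)cc1)=[CH2:5])=[CH2:4].[C-:8]#[O+:7]`

One class holds both reactions shown: taken from left to right as drawn, either one is a cheletropic loss of carbon monoxide from a cyclic ketone to a diene.

The left-hand side of the oxazol-2-yl member and of the 4-fluorophenyl member alike is one molecule, a five-membered cyclic ketone with one double bond in the ring. That ring runs C1, C2, C4, C8, C5 and back to C1, with the carbonyl oxygen O7 on C8, a methyl group on C2, and a methylene at each of C4 and C5. The right-hand side of each is two molecules: an open-chain diene, with C4 and C5 as its methylene ends and C1 and C2 between them, and carbon monoxide, made up of C8 and O7. C5-C8 and C4-C8, the two bonds that hold C8 in the ring, are gone on the right-hand side. C5-C1 and C2-C4 are single on the left and double on the right; C1-C2 is double on the left and single on the right; C8-O7 is double on the left and triple on the right. The one group that is changed is the substituent on C1, oxazol-2-yl in one member and 4-fluorophenyl in the other. On the left-hand side it sits on C1, an atom whose bonds change, next to C2 and C5 and two bonds from C8. On the right-hand side it sits on the same atom, an inner carbon of the diene, next to C2 and the methylene end C5.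

A difference of 1.0 kcal/mol or less is too close to call; above that, the lower reaction energy is the more negative or less positive one; neither the kind of energy nor the medium changes: each number is an electronic reaction energy in the gas phase; one definition serves both members: right-hand side less left-hand side, taken between the separate, relaxed molecules of the two sides; structures are not part of the comparison: reactants and products are those optimised at B3LYP-D3(BJ)/def2-SVP for both levels.

The reaction energies at B3LYP-D3(BJ)/def2-SVP are 35.8 kcal/mol (the oxazol-2-yl member) and 32.6 kcal/mol (the 4-fluorophenyl member); the difference comes to 3.2 kcal/mol, and the lower value belongs to the 4-fluorophenyl member.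

Taken at ωB97M-V/def2-TZVP, the reaction energy is 29.1 kcal/mol in the oxazol-2-yl member's case and 26.6 kcal/mol in the 4-fluorophenyl member's; the two differ by 2.5 kcal/mol, with the 4-fluorophenyl member the lower.

The difference, the 4-fluorophenyl member's reaction energy less the oxazol-2-yl member's, is what a formal exchange would cost or give: the 4-fluorophenyl member's reaction forwards together with the oxazol-2-yl member's backwards.

Between B3LYP-D3(BJ)/def2-SVP and ωB97M-V/def2-TZVP the shifts in reaction energy are -6.7 kcal/mol for the oxazol-2-yl member, -6.0 kcal/mol for the 4-fluorophenyl member; the difference between the two changes by 0.7 kcal/mol, from -3.2 kcal/mol to -2.5 kcal/mol.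

In this class, where 320 pairs of 264 reactions are counted, one reaction energy shifts by 4.5 kcal/mol and a pair's difference by 0.5 kcal/mol (median sizes); in eight pairs out of ten the difference changes by 1.1 kcal/mol at most; for the 192 pairs that can be ranked at B3LYP-D3(BJ)/def2-SVP, the ranking at ωB97M-V/def2-TZVP is the same in 148, reversed in none and too close to call in 44; the pairs counted for the class include this pair.

For one more pair from the class, the difference at B3LYP-D3(BJ)/def2-SVP is kept as the estimate at ωB97M-V/def2-TZVP, with 1.1 kcal/mol either way covering eight cases out of ten; of the 192 ranked pairs the ranking survives in 148; for a single reaction energy the median shift is 4.5 kcal/mol: at least twice a difference's 0.5 kcal/mol; whether either level is right in itself, these counts do not say.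

This pair: a change of 0.7 kcal/mol in the difference, within the 1.1 kcal/mol that covers eight pairs in ten; and the 4-fluorophenyl member keeps the lower reaction energy from B3LYP-D3(BJ)/def2-SVP to ωB97M-V/def2-TZVP.

How often such an estimate holds was counted on some computed cases of the class; for further cases it may hold less often.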